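Bonds to make and break in `C/[CH:2]=[CH:8]/[CH:4]=[CH:3]\[C:7](c1ccco1)=[C:1]=O>>C[C@H:2]1[CH:8]=[CH:4][CH:3]=[C:7](c2ccco2)[C:1]1=O`: C1-C2 forms, and nothing breaks as drawn. The rest is reshuffling. C7-C3 rises to a double bond and C4-C8 rises to a double bond. C1-C7 drops to a single bond, C3-C4 drops to a single bond, and C8-C2 drops to a single bond. Walk the chain to check this: C2, C8, C4, C3, C7, C1 are six carbons in a row, so joining the two ends closes a six-membered ring. C1 keeps its oxygen and goes from the central ketene carbon to the ring carbonyl carbon. The furan ring stays on C7 and the methyl group stays on C2.

As drawn, from left to right, this step is a six-electron ring closure of a dienylketene to a cyclohexa-2,4-dienone.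

Note to self: one saddle point can carry several correct barrier numbers, so keep them straight. How high is the climb? From which minimum is it counted? What happens to the number when the level of theory changes, and what happens when a continuum solvent comes in?

What follows is electronic energy at ωB97M-V/def2-TZVP on geometries from B3LYP-D3(BJ)/def2-SVP in the gas phase wherever nothing else is named, with each barrier counted from the reactant at its lowest located minimum. On that convention, the calculation gives this closure a barrier of 10.4 kcal/mol in electronic energy above the reactant at its lowest located minimum at ωB97M-V/def2-TZVP//B3LYP-D3(BJ)/def2-SVP in the gas phase.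

Now the starting point. The minimum at the reactant end of the path is a zero of its own, and the same saddle point then stands at a barrier of 8.8 kcal/mol in electronic energy above the minimum at the reactant end of the path at ωB97M-V/def2-TZVP//B3LYP-D3(BJ)/def2-SVP in the gas phase.

Next, the level of theory, with the geometries left alone. Keeping the structures of the saddle point and of the minima on both sides as B3LYP-D3(BJ)/def2-SVP gave them, the barrier in electronic energy above the reactant at its lowest located minimum in the gas phase is 7.1 kcal/mol at B3LYP-D3(BJ)/def2-SVP, 6.8 kcal/mol at B3LYP-D3(BJ)/6-31G(d), 6.2 kcal/mol at PBE0-D3(BJ)/def2-SVP, 10.8 kcal/mol at ωB97X-D/6-311+G(d,p) and 10.4 kcal/mol at ωB97M-V/def2-TZVP.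

Each of these can also be read as a shift against the level that produced the geometries, taking one level at a time. Set against B3LYP-D3(BJ)/def2-SVP, B3LYP-D3(BJ)/6-31G(d)//B3LYP-D3(BJ)/def2-SVP moves the barrier, counted from the reactant at its lowest located minimum, by 0.3 kcal/mol, which counts as about the same, both in electronic energy in the gas phase. The second hybrid on the list goes the same way in this comparison: set against B3LYP-D3(BJ)/def2-SVP, PBE0-D3(BJ)/def2-SVP//B3LYP-D3(BJ)/def2-SVP moves the barrier, counted from the reactant at its lowest located minimum, by 0.9 kcal/mol, which counts as about the same, both in electronic energy in the gas phase. Then the range-separated functional with the triple-zeta-style basis: set against B3LYP-D3(BJ)/def2-SVP, ωB97X-D/6-311+G(d,p)//B3LYP-D3(BJ)/def2-SVP raises the barrier, counted from the reactant at its lowest located minimum, by 3.7 kcal/mol, both in electronic energy in the gas phase.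

Last come the continuum solvents, two models for each of two solvents. Taking the polar nitrile solvent, going from the gas phase to a conductor-like polarizable continuum model of acetonitrile at B3LYP-D3(BJ)/def2-SVP, in electronic energy, moves the barrier, counted from the reactant at its lowest located minimum, by 0.6 kcal/mol, which counts as about the same, and going from the gas phase to the SMD (solvation model based on density) continuum model of acetonitrile at B3LYP-D3(BJ)/def2-SVP, in electronic energy, moves the barrier, counted from the reactant at its lowest located minimum, by 0.4 kcal/mol, which counts as about the same. The aromatic solvent gets the same pair of treatments: going from the gas phase to a conductor-like polarizable continuum model of toluene at B3LYP-D3(BJ)/def2-SVP, in electronic energy, moves the barrier, counted from the reactant at its lowest located minimum, by 0.3 kcal/mol, which counts as about the same, and going from the gas phase to the SMD (solvation model based on density) continuum model of toluene at B3LYP-D3(BJ)/def2-SVP, in electronic energy, moves the barrier, counted from the reactant at its lowest located minimum, by 0.0 kcal/mol, which counts as about the same.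

Where does the closure lead? The path ends with a reaction energy in electronic energy between the minima at the two ends of the path at B3LYP-D3(BJ)/def2-SVP in the gas phase that comes to -28.3 kcal/mol. The step carries a reaction energy in electronic energy between the minima at the two ends of the path at ωB97M-V/def2-TZVP//B3LYP-D3(BJ)/def2-SVP in the gas phase that comes to -28.0 kcal/mol.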